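Look at the starting molecule with me, `CCC[C@@H:1]([CH3:8])[Se@@:2](C)=[O:7]`. What sits on the reacting atoms? C1 is a stereocentre that carries a propyl chain, the methyl group C8 and the selenium atom Se2. Se2 in turn bears a methyl group of its own and the oxygen O7, drawn with a double bond to selenium. H8 is one of the hydrogens on C8, two carbons away from selenium.

Now read the product side, `CCC[CH:1]=[CH2:8]` and `C[Se:2][OH:7]`. Which bonds must change? H8-O7 forms. H8-C8 breaks, and so does C1-Se2. C8-C1 rises to a double bond, which gives the terminal alkene, and the selenium fragment leaves with a hydroxyl group where the oxide stood. One molecule has become two, and all of this is written as a single step.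

What is left open by the drawing? How high is the saddle point above the reactant, and where do the two products lie against it? And how does the answer depend on the level at which you ask? The saddle point and the minima on both sides were optimised at B3LYP-D3(BJ)/def2-SVP; every other level you meet today is a single point on those geometries.

Before any energy, one convention: unless something else is named, an energy here is an electronic energy at B3LYP-D3(BJ)/def2-SVP in the gas phase, and a barrier is counted from the reactant at its lowest located minimum. For the geometry's own level you get a barrier in electronic energy above the reactant at its lowest located minimum at B3LYP-D3(BJ)/def2-SVP in the gas phase that comes to 18.1 kcal/mol. The balance of the step is a reaction energy in electronic energy between the separate, relaxed molecules of the two sides at B3LYP-D3(BJ)/def2-SVP in the gas phase that comes to 4.1 kcal/mol.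

Keep the functional and change the basis set. What comes out for the climb? On the same geometries you find a barrier in electronic energy above the reactant at its lowest located minimum at B3LYP-D3(BJ)/def2-TZVP//B3LYP-D3(BJ)/def2-SVP in the gas phase that comes to 20.3 kcal/mol. As for the shift, set against B3LYP-D3(BJ)/def2-SVP, B3LYP-D3(BJ)/def2-TZVP//B3LYP-D3(BJ)/def2-SVP raises the barrier, counted from the reactant at its lowest located minimum, by 2.2 kcal/mol, both in electronic energy in the gas phase. For the two products the same level has a reaction energy in electronic energy between the separate, relaxed molecules of the two sides at B3LYP-D3(BJ)/def2-TZVP//B3LYP-D3(BJ)/def2-SVP in the gas phase that comes to 3.6 kcal/mol.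

Now go back to the first basis set and change the functional. Here the calculation has a barrier in electronic energy above the reactant at its lowest located minimum at ωB97X-D/def2-SVP//B3LYP-D3(BJ)/def2-SVP in the gas phase that comes to 23.5 kcal/mol. The products come with a reaction energy in electronic energy between the separate, relaxed molecules of the two sides at ωB97X-D/def2-SVP//B3LYP-D3(BJ)/def2-SVP in the gas phase that comes to 3.6 kcal/mol. And the shift of the barrier? Set against B3LYP-D3(BJ)/def2-SVP, ωB97X-D/def2-SVP//B3LYP-D3(BJ)/def2-SVP raises the barrier, counted from the reactant at its lowest located minimum, by 5.4 kcal/mol, both in electronic energy in the gas phase.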